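Two ring methylene carbons carry the reacting hydrogens in `CN1[CH2:6][CH:1]=[C:9](C(F)(F)F)[CH2:4]1>>Cn1[cH:6][cH:1][c:9](C(F)(F)F)[cH:4]1.[H][H]`: C6 bears H6 and C4 bears H4, and both carbons are bonded to the ring nitrogen, which carries a methyl group. The step drawn here, read from left to right, is a loss of dihydrogen from a five-membered ring (a 1,4-elimination across the ring). The reactant `CN1[CH2:6][CH:1]=[C:9](C(F)(F)F)[CH2:4]1` is a pyrroline whose one carbon-carbon double bond is C1-C9. C6 is bonded to C1, which bears one hydrogen. C4 is bonded to C9, which bears the trifluoromethyl group and no hydrogen. H6-C6 breaks, C4-H4 breaks, and H6-H4 forms, which gives dihydrogen, `[H][H]`. The other product is the pyrrole `Cn1[cH:6][cH:1][c:9](C(F)(F)F)[cH:4]1`: in its ring C6-C1 rises to a double bond, C9-C4 rises to a double bond, and C1-C9 drops to a single bond, while C6 and C4 each bear one hydrogen. Barriers from the reactant at its lowest located minimum, in electronic energy, in the gas phase, on geometries optimised at B3LYP-D3(BJ)/def2-SVP. From M06-2X/def2-TZVP to ωB97M-V/def2-TZVP this step's barrier goes from 49.0 kcal/mol to 48.2 kcal/mol: by -0.8 kcal/mol. The moves of 266 steps computed alike in its class have the median -1.1 kcal/mol; eight of ten are found in the span from -1.7 kcal/mol to -0.9 kcal/mol: this step lies over the upper end of that span. Take the barrier at M06-2X/def2-TZVP of a next step computed alike and add the median of its class; the barrier at ωB97M-V/def2-TZVP should lie within 0.6 kcal/mol of that: in the class itself that held for eight of ten or more of the steps. If nothing is added, this step's barrier at M06-2X/def2-TZVP is 0.8 kcal/mol off the one at ωB97M-V/def2-TZVP; adding the median gives 47.9 kcal/mol and leaves 0.3 kcal/mol: within the allowance; that allowance is the span's longer side from the median: a step can lie beyond the end nearer the median and within the allowance. This step is itself among the 266 steps counted.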